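Starting from `c1ccc(O[CH2:5][C:1][Cl:6])cc1`, which alkene lies behind the smaller barrier, the Z one or the E one?

I begin with the drawing. C1 has two neighbours, Cl6 and C5. C5 has four: C1, the oxygen and two hydrogens, one of them named H5. The oxygen carries the benzene ring. That ring stands outside the list of changing bonds, and I set it aside.

Now I write the first path out: `c1ccc(O[CH2:5][C:1][Cl:6])cc1>>c1ccc(O/[CH:5]=[CH:1]\[Cl:6])cc1`. H5 moves from C5 to C1. H5-C1 forms. H5-C5 breaks. C5-C1 rises to a double bond. Cl6 stays on C1, and the oxygen stays on C5. No atom leaves the molecule.

Now the second path: `c1ccc(O[CH2:5][C:1][Cl:6])cc1>>c1ccc(O/[CH:5]=[CH:1]/[Cl:6])cc1`. The atoms are the same and the bond list is the same. I put the two products side by side. `Cl/C=C\Oc1ccccc1` is the Z-alkene and `Cl/C=C/Oc1ccccc1` is the E-alkene. The fork is a matter of geometry alone, Z or E at the new double bond.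

I fix my questions before going on. What do the changing bonds look like at each transition state? How high is each barrier? Do the transition states differ in their geometry? Do the products differ in energy?

I take the Z-alkene path. H5 stands between two carbons at the saddle point, and I want both distances. H5-C1 at the Z-alkene transition state, 1.44 Å, is longer than H5-C5, 1.25 Å. Lengths are one measure, and bond orders are another. Bond orders are Wiberg bond orders in the IAO basis, at B3LYP-D3(BJ)/def2-SVP. I use them to ask which of the two bonds to H5 has come further. At the Z-alkene transition state, H5-C5 and H5-C1 are about equally far along.

I turn to the E-alkene path and ask the same two things. H5-C1 at the E-alkene transition state, 1.44 Å, is longer than H5-C5, 1.25 Å. At the E-alkene transition state, H5-C5 and H5-C1 are about equally far along.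

Where do these saddle points stand between reactant and product? The transition state is early in both paths.

Energies come next, and I state their terms once. Barriers are counted from the reactant at its lowest located minimum; unless something else is named they are given in electronic energy, in the gas phase, at ωB97M-V/def2-TZVP//B3LYP-D3(BJ)/def2-SVP. Both paths begin at `Cl[C]COc1ccccc1`. How high is each barrier? Going from the Z-alkene path to the E-alkene path raises the barrier in electronic energy above the reactant at its lowest located minimum at ωB97M-V/def2-TZVP//B3LYP-D3(BJ)/def2-SVP in the gas phase by 5.2 kcal/mol, from 6.8 kcal/mol to 12.0 kcal/mol.

I write down the verdict. The Z-alkene path is favoured over the E-alkene path, of the paths computed.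

I go back to my open questions, one at a time. Do the two saddle points differ in the measures I have collected? The two paths are about the same in the H5-C1 distance, the H5-C5 distance, the mean share of their change in bond order that the two forming and breaking bonds have made and the synchronicity, all at the transition state.

I move to the far side of the arrow. Do the products separate the paths? The reaction energy in electronic energy between the separate, relaxed molecules of the two sides at ωB97M-V/def2-TZVP//B3LYP-D3(BJ)/def2-SVP in the gas phase on the Z-alkene path, -58.1 kcal/mol, and that on the E-alkene path, -57.4 kcal/mol, are about the same.

One check remains. I put the barriers from the geometry step beside the ones I already have. The barrier in electronic energy above the reactant at its lowest located minimum at B3LYP-D3(BJ)/def2-SVP in the gas phase on the Z-alkene path, 7.7 kcal/mol, is lower than that on the E-alkene path, 11.9 kcal/mol.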